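What has to be known about `O=c1[c:6]([c:2](oc2c1cccc2)[CH2:9]Cc1ccc(O)c(c1)OC)O.c12c(cccc2)C(=O)[N:3]([O:1])C1=O>>COc1c(ccc(c1)C[CH:9][c:2]1[c:6](O)c(=O)c2c(o1)cccc2)O.c1cccc2c1C([N:3](C2=O)[OH:1])=O`?

The forecaster's first thought was that C9 would behave like a benzylic position next to C2 of the hydroxychromone ring. What would that do to the bond under attack? The forecaster reasoned that the radical formed at C9 would be delocalised into the C2-C6 double bond and onward into the ring carbonyl group. It expected the hydroxyl group on C6 and the ring oxygen on C2 to add a modest further stabilisation. The forecaster concluded that the C9-H9 bond would be weaker than an ordinary benzylic one. It reasoned that the electrophilic oxyl would meet an electron-poor chromone next to C9. It expected this to reduce the favourable polar effect slightly. The forecaster expected a penalty too: any binding between the two partners would be partly lost when O1 had to align with H9. The forecaster judged that the weak bond and this penalty would have to be weighed against each other to reach its figure for the barrier. What would the transition state look like? The forecaster pictured H9 nearly central between C9 and O1. It reasoned that H9 would sit slightly closer to O1 in absolute distance because oxygen-hydrogen bonds would be the shorter ones.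

Now to what can be checked. In kind, the step is a hydrogen atom transfer to the phthalimide N-oxyl radical. In the drawing, C9-H9 breaks and H9-O1 forms. The carbon C9 is bonded to C2 on one side and to a methylene carbon on the other, and O1 is bonded to N3 of the imide ring.

What does the breaking bond look like? The optimised structures have a C9-H9 length of 1.09 Å in the path's first minimum and C9-H9 measuring 1.30 Å in the transition structure. The guess of 1.28 Å for C9-H9 turned out 0.02 Å too short.

And the forming bond? In the calculation there is H9-O1 measuring 0.97 Å at the product end, beside an H9-O1 length of 1.26 Å at the saddle point. The forecast of 1.23 Å for H9-O1 ended up 0.03 Å too short.

What of the other bonds nearby? On the substrate side the computed geometries have C9-C2 of length 1.49 Å at the path's start, C9-C2 measuring 1.44 Å at the transition state and C9-C2 measuring 1.37 Å at the path's end. Within the ring of the substrate there is C2-C6 measuring 1.35 Å in the path's first minimum, C2-C6 measuring 1.37 Å at the saddle and C2-C6 measuring 1.40 Å at the path's product end. The phthalimide oxyl has N3-O1 of length 1.25 Å in the path's first minimum, N3-O1 measuring 1.32 Å in the transition structure and N3-O1 measuring 1.37 Å at the end of the path.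

That leaves the energy, and a height means nothing until one knows how it is counted: values are gas-phase electronic energy, measured from the complex of both partners. Behind coordinates and energies stands OrbMol v2, which is a neural network potential. The potential stands in for ωB97M-V/def2-TZVPD. Electronic energies were corrected by a small network trained on similar steps at the potential's target DFT level.

How do the two sides compare? The calculation finds an energy of reaction of 0.1 kcal/mol between the minima at either end, the products staying together as one complex. And what does the step demand? The computed step has a barrier of 21.1 kcal/mol. The blind guess of 12.0 kcal/mol for the barrier came out 9.1 kcal/mol too low. The start is one located arrangement of the partners, in one conformer, which need not be the lowest. Zero-point energy is missing from the electronic energies, while a hydrogen moves in this step.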